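What the forecaster had in this case was limited to the drawn structures, the bonds that change and the question asked; it had no number from the calculation. The step as drawn is `N#Cc1ccc([C:1]2=[C:9](C#N)[C@@H:5]3O[C@H:6]2[CH:2]=[CH:8]3)cc1>>N#Cc1ccc([C:1]#[C:9]C#N)cc1.o1[cH:6][cH:2][cH:8][cH:5]1`.

The step drawn here, read from left to right, is a retro-Diels-Alder loss of an alkyne from a 7-oxanorbornadiene to a furan.

On the left, C1 and C9 are joined by a double bond, with the cyanophenyl group on C1 and the cyano group on C9. C1 is bonded to C6 and C9 to C5, and an oxygen atom bridges C5 and C6. The remaining bridge between C6 and C5 runs through C2 and C8, which share a double bond. Each of C5, C6, C2 and C8 carries one hydrogen. Two bonds must break, C6-C1 and C5-C9. On the right, C1 and C9 stand joined by a triple bond in the alkyne `N#CC#Cc1ccc(C#N)cc1`, and the four carbons C5, C8, C2 and C6 remain with the oxygen in furan, `c1ccoc1`. These drawings give neither a distance nor an energy, and both have to be reasoned toward. Three questions can be put to them: how high the climb is, how long the two breaking bonds are at the saddle point, and where along the path that saddle point lies.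

The forecaster reasoned that the cyano group and the cyanophenyl group would make the departing alkyne a strong electron acceptor. It reasoned that polarization toward the furan fragment would stabilize the partly broken bonds, mistaking the direction, since an acceptor alkyne draws electron density away from the furan. The forecaster expected the recovery of the furan ring to lower the cost as well. The forecaster concluded that these effects would keep the barrier down. The forecaster thought the step would cost energy overall, and it judged that the transition state would be central. The forecaster reasoned that the cyano-bearing C9 would carry the larger share of the accepting orbital and would hold C5 more loosely, a mistaken argument, since a cyano group shifts that share toward the far carbon, here C1, and a larger share normally means a tighter bond. On the forecaster's argument, C5-C9 should then be the longer of the two breaking bonds, and C6-C1 should stay the shorter.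

Turning to the calculation, what follows is electronic energy at ωB97M-V/def2-TZVP on geometries from B3LYP-D3(BJ)/def2-SVP in the gas phase wherever nothing else is named, with each barrier counted from the minimum at the reactant end of the path. The path has a single stage. The height of the climb comes next, and it is available from several functionals on one set of geometries. The barrier in electronic energy above the minimum at the reactant end of the path in the gas phase, always with the saddle point and the minima on both sides as optimised at B3LYP-D3(BJ)/def2-SVP, comes to 32.7 kcal/mol at B3LYP-D3(BJ)/def2-SVP, 33.6 kcal/mol at B3LYP-D3(BJ)/6-31G(d), 40.2 kcal/mol at ωB97X-D/def2-SVP, 39.2 kcal/mol at ωB97X-D/def2-TZVP and 39.6 kcal/mol at ωB97M-V/def2-TZVP. The blind forecast of 30.0 kcal/mol for the barrier in electronic energy above the minimum at the reactant end of the path at ωB97M-V/def2-TZVP//B3LYP-D3(BJ)/def2-SVP in the gas phase was 9.6 kcal/mol too low.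

Beyond the barrier stands the balance between the two ends of the path. The calculation places a reaction energy of 13.5 kcal/mol in electronic energy between the minima at the two ends of the path at ωB97M-V/def2-TZVP//B3LYP-D3(BJ)/def2-SVP in the gas phase. Going from the gas phase to the SMD (solvation model based on density) continuum model of acetonitrile at B3LYP-D3(BJ)/def2-SVP, in electronic energy, moves the barrier, counted from the reactant at its lowest located minimum, by 0.1 kcal/mol, which counts as about the same. Going from the gas phase to the SMD (solvation model based on density) continuum model of toluene at B3LYP-D3(BJ)/def2-SVP, in electronic energy, moves the barrier, counted from the reactant at its lowest located minimum, by 0.1 kcal/mol, which counts as about the same.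

The geometry of the saddle point is the second matter. That structure has a single imaginary frequency of 443i cm-1. Of the stretching of the two breaking bonds in the imaginary mode, C6-C1 makes up 60%. Each breaking bond can now be read at both points of the path. The optimised structures have C6-C1 at 1.56 Å at the reactant end of the path and C6-C1 at 2.06 Å at the transition state. The forecast of 2.15 Å for C6-C1 was 0.09 Å too long, which counts as a hit. The other breaking bond starts from C5-C9 at 1.56 Å at the reactant end of the path and reaches C5-C9 at 2.27 Å at the transition state. On that distance, the forecast of 2.30 Å for C5-C9 was 0.03 Å too long, which counts as a hit. C5-C9 at the transition state, 2.27 Å, is longer than C6-C1, 2.06 Å.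

Distances alone leave the third question open, and bond orders take it up. By bond order is meant the Wiberg bond order in the IAO basis, by charge the IAO charge, at B3LYP-D3(BJ)/def2-SVP. The two breaking bonds carry C6-C1 with a bond order of 0.44 at the transition state and C5-C9 with a bond order of 0.31. The carbon framework of the departing furan shows C6-C2 with a bond order of 1.27, C8-C5 with a bond order of 1.32 and C2-C8 with a bond order of 1.55. Between the two alkyne carbons stands C9-C1 with a bond order of 2.14. What remains is the distance travelled by the two breaking bonds. C6-C1 has made 54% of its change in bond order, and C5-C9 has made 67% of its change in bond order. On average the two breaking bonds stand at 60% of their change in bond order. For the place of the saddle point on the path, the blind forecast that the transition state would be central does not hold: this is a late transition state.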